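The groups on the reacting atoms can be read straight from the drawing: `[H]/N=[C:9](/N)[N@@H+:8](CC)[O-:1]>>[H]/N=[C:9](/N)[O:1][NH:8]CC`. What changes in this step is this: a carbon-oxygen bond forms and a carbon-nitrogen bond breaks; the class of this step holds steps that start from one molecule, taken from a public data set and computed anew, that share one pattern of such changes with it. Membership goes by the changing bonds and by which of them share an atom, not by what else the molecule bears; the largest member has 10 non-hydrogen atoms. Start at C9: it bears no hydrogen, and its three neighbours are all nitrogens, namely an amino group, an imine nitrogen with one hydrogen on it, and N8. The double bond of this carbon runs to the imine nitrogen, so N8 is joined to C9 by a single bond. N8 carries four different groups: C9, O1, an ethyl group and one hydrogen, and the drawing fixes its configuration. It also holds the formal positive charge. O1 holds the formal negative charge, and N8 is its single neighbour. The reactant is neutral overall, its two charges standing on adjacent atoms. Three atoms take part in the change, and they are bonded in a chain, C9 to N8 to O1. N8-C9 breaks and C9-O1 forms, so C9 is detached from one end of the nitrogen-oxygen link and attached at the other end. In the product, C9-O1 is the new bond: C9 bears two nitrogens and O1, O1 is an uncharged oxygen bonded to C9 and N8, and N8 is a neutral nitrogen bearing O1, the ethyl group and its hydrogen. B3LYP-D3(BJ)/def2-SVP for energies, geometries and harmonic frequencies alike, an ideal gas at 298.15 K and 1 atm; in this class one molecule passes through the saddle point, and barriers count from the minimum at the reactant end of the path. To the electronic barrier are added the changes in zero-point energy and thermal enthalpy and the entropy term, which is minus the temperature times the change in entropy. This step's barrier goes from 27.3 kcal/mol in electronic energy to 26.0 kcal/mol in free energy: by -1.3 kcal/mol. 137 of this class's steps give a median correction of -2.3 kcal/mol; their middle four fifths span -3.4 kcal/mol to -0.6 kcal/mol; the step told here lies inside that range. With only the electronic barrier of a further step in hand: take off 2.3 kcal/mol, keep 1.7 kcal/mol as margin; at least four of five counted steps lay inside. Here: 27.3 kcal/mol less 2.3 kcal/mol leaves 25.0 kcal/mol, against 26.0 kcal/mol computed: 1.0 kcal/mol apart, inside the margin.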